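Which orientation of the alkyne on the nitrone has the lower barrier, and how do the two transition states compare?

Start with the groups on the reacting atoms. In the nitrone `C/[N+:1]([O-:4])=[CH:6]/C1CC1`, C6 bears a cyclopropyl group and a hydrogen, while N1 bears a methyl group and the oxygen O4. In the alkyne `C[C:2]#[C:7]CC#N`, the triple bond joins C2 to C7. C2 bears a methyl group and C7 bears a cyanomethyl group, with a methylene group between C7 and the cyano group. The two reacting ends of the nitrone are C6 and O4, and each can go to either alkyne carbon, which gives a fork with two branches.

On path 2, drawn as `C/[N+:1]([O-:4])=[CH:6]/C1CC1.C[C:2]#[C:7]CC#N>>C[N:1]1[O:4][C:2](C)=[C:7](CC#N)[C@H:6]1C1CC1`, C6-C7 forms and O4-C2 forms. The product is `C[C:2]1=[C:7](CC#N)[C@@H:6](C2CC2)[N:1](C)[O:4]1`, with the methyl-bearing carbon bonded to oxygen and the cyanomethyl-bearing carbon bonded to C6. On path 1, C6-C2 forms and O4-C7 forms. The product is `C[C:2]1=[C:7](CC#N)[O:4][N:1](C)[C@H:6]1C1CC1`, with the two alkyne substituents swapped. Each path makes two new bonds and closes a five-membered ring of C6, N1, O4 and the two alkyne carbons. In both products C6-N1 drops to a single bond, and the triple bond between C2 and C7 becomes a double bond.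

From these structures the forecaster reasoned that neither alkyne substituent was conjugated with the triple bond. It thought that the cyano group would exert only a weak inductive pull on C7. The forecaster thought that the size of the groups at the forming carbon-carbon bond would decide. The forecaster argued that path 2 would bring the cyclopropyl group of C6 up against the cyanomethyl group of C7. It reasoned that path 1 would pair C6 with the carbon bearing the small methyl group. It argued that the inductive pull would make C7 a better partner for O4 on path 1, a premise that is probably mistaken, since such a pull tends to make the far carbon, C2, the more electrophilic one. On that premise the forecaster judged that both effects would point the same way, and it judged that both would be weak. The forecaster expected that path 1 would have the lower barrier, and it thought that the gap would be clear yet limited.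

The setting, unless another is named: electronic energy, ωB97M-V/def2-TZVP//B3LYP-D3(BJ)/def2-SVP, the gas phase, with a barrier measured from the separated molecules. On the order of the two barriers, the blind forecast that path 1 would have the lower barrier does not hold: the barrier in electronic energy above the separated molecules at ωB97M-V/def2-TZVP//B3LYP-D3(BJ)/def2-SVP in the gas phase on path 2, 11.1 kcal/mol, is lower than that on path 1, 12.8 kcal/mol. The blind forecast of 1.5 kcal/mol for the gap by which path 1 would lie below the other, both barriers taken in electronic energy above the separated molecules at ωB97M-V/def2-TZVP//B3LYP-D3(BJ)/def2-SVP in the gas phase, came out 3.2 kcal/mol too large.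

Path 2 is favoured over path 1, of the paths computed; the barrier in electronic energy above the separated molecules at ωB97M-V/def2-TZVP//B3LYP-D3(BJ)/def2-SVP in the gas phase of path 1 lies 1.7 kcal/mol above that of path 2.

Next come the geometries of the two saddle points. Bond orders are Wiberg bond orders in the IAO basis, at B3LYP-D3(BJ)/def2-SVP. Path 2 has C6-C7 at 2.23 Å and O4-C2 at 2.08 Å at the transition state of path 2. C6-C7 has covered 32% of the way to its product bond order, and O4-C2 has covered 30% of the way to its product bond order. Path 1 has C6-C2 at 2.23 Å and O4-C7 at 2.09 Å at the transition state of path 1. C6-C2 has covered 33% of the way to its product bond order, and O4-C7 has covered 30% of the way to its product bond order. The transition state is early in both paths.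

Two comparisons remain, one for the products and one for the method used for the geometries. For the products, the reaction energy in electronic energy between the separate, relaxed molecules of the two sides at ωB97M-V/def2-TZVP//B3LYP-D3(BJ)/def2-SVP in the gas phase on path 2, -52.8 kcal/mol, is lower than that on path 1, -50.0 kcal/mol. With the method used for the geometries, the barrier in electronic energy above the separated molecules at B3LYP-D3(BJ)/def2-SVP in the gas phase on path 1, 8.2 kcal/mol, is higher than that on path 2, 6.6 kcal/mol.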